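How high is the barrier of this step, when one saddle point seems to carry several numbers?

Let us begin with the groups on the reacting atoms in `C[C:1]1(C)[CH:4]=[CH:2][CH:9]=[C:5](c2ccccn2)[S:6]1>>C[C:1](C)=[CH:4]/[CH:2]=[CH:9]\[C:5](c1ccccn1)=[S:6]`. Two methyl groups stand on C1, the saturated ring carbon, which is bonded to S6. On the other side of S6 lies C5, and C5 carries a pyridyl group, joined through the carbon next to the pyridine nitrogen. The sulfur ring has six atoms: S6, C1, C4, C2, C9 and C5.

As drawn, from left to right, this step is a six-electron ring opening of a 2H-thiopyran, in which the bond from sulfur to the saturated ring carbon breaks, to an open-chain thiocarbonyl compound with a cis middle double bond.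

Reading the drawing bond by bond, S6-C1 breaks, S6-C5 rises to a double bond, and C1-C4 and C2-C9 each rise to a double bond, while C4-C2 and C9-C5 each drop to a single bond.

Here is what one would expect from the structures alone. The forecaster reasoned that the two methyl groups would weaken S6-C1. It reasoned that the pyridyl group would stabilise the open product and the transition state. The forecaster judged that both effects would lower the barrier. The forecaster argued that a carbon-sulfur double bond would be a poor trade for a carbon-sulfur single bond plus a carbon-carbon double bond, but it miscounted: no carbon-carbon double bond is lost overall, and the net trade is a carbon-sulfur σ bond for a carbon-sulfur π bond. It concluded that the open form should lie above the ring, even with the help of the pyridyl group.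

Now to the calculation, and to your question. For every figure below, the level is ωB97M-V/def2-TZVP//B3LYP-D3(BJ)/def2-SVP in the gas phase, the energies are given in electronic energy and a barrier is counted from the reactant at its lowest located minimum, unless something else is named. The saddle point has a 32.8 kcal/mol barrier above the reactant at its lowest located minimum, in electronic energy at ωB97M-V/def2-TZVP//B3LYP-D3(BJ)/def2-SVP in the gas phase. The blind forecast of 26.0 kcal/mol for the barrier in electronic energy above the reactant at its lowest located minimum at ωB97M-V/def2-TZVP//B3LYP-D3(BJ)/def2-SVP in the gas phase proved 6.8 kcal/mol too low.

Your several numbers come from the kind of energy, while the saddle point stays the same geometry throughout. Step one kind along and zero-point energy enters, where the calculation has a 31.3 kcal/mol barrier above the reactant at its lowest located minimum, in electronic energy with zero-point energy at ωB97M-V/def2-TZVP//B3LYP-D3(BJ)/def2-SVP in the gas phase. Enthalpy comes next, with a 31.4 kcal/mol barrier above the reactant at its lowest located minimum, in enthalpy at ωB97M-V/def2-TZVP//B3LYP-D3(BJ)/def2-SVP in the gas phase. For free energy the figure is a 30.6 kcal/mol barrier above the reactant at its lowest located minimum, in free energy (harmonic, 1 atm) at ωB97M-V/def2-TZVP//B3LYP-D3(BJ)/def2-SVP in the gas phase. Treating the low modes after Grimme leaves a 30.9 kcal/mol barrier above the reactant at its lowest located minimum, in free energy (low modes after Grimme, 1 atm) at ωB97M-V/def2-TZVP//B3LYP-D3(BJ)/def2-SVP in the gas phase.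

A standard state is the reference amount of substance per volume to which a free energy is referred: a fixed pressure for a gas, a fixed concentration for a dissolved species. On a molar standard state the harmonic treatment gives a 30.6 kcal/mol barrier above the reactant at its lowest located minimum, in free energy (harmonic, 1 M) at ωB97M-V/def2-TZVP//B3LYP-D3(BJ)/def2-SVP in the gas phase. The low modes after Grimme on that state give a 30.9 kcal/mol barrier above the reactant at its lowest located minimum, in free energy (low modes after Grimme, 1 M) at ωB97M-V/def2-TZVP//B3LYP-D3(BJ)/def2-SVP in the gas phase.

That covers the climb. Where does the step lead?

The path has a 24.0 kcal/mol reaction energy between the minima at the two ends of the path, in electronic energy at ωB97M-V/def2-TZVP//B3LYP-D3(BJ)/def2-SVP in the gas phase. The path also has a 17.6 kcal/mol reaction energy between the minima at the two ends of the path, in electronic energy at B3LYP-D3(BJ)/def2-SVP in the gas phase. The step has a 20.3 kcal/mol reaction energy between the reactant and the product, each at its lowest located minimum, in electronic energy at ωB97M-V/def2-TZVP//B3LYP-D3(BJ)/def2-SVP in the gas phase. The blind forecast of 6.0 kcal/mol for the reaction energy in electronic energy between the reactant and the product, each at its lowest located minimum at ωB97M-V/def2-TZVP//B3LYP-D3(BJ)/def2-SVP in the gas phase proved 14.3 kcal/mol too low.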